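The bonds to be made in `FC(F)(F)[C:1]#[N+:7][O-:9].C[C:4](C1CC1)=[S:8]>>C[C@@:4]1(C2CC2)[O:9][N:7]=[C:1](C(F)(F)F)[S:8]1` are C1-S8 and O9-C4, and no bond breaks outright. S8-C4 drops to a single bond in the same step. C1-N7, drawn triple in the reactant, stands double in the product. S8 ends up bonded to both C1 and C4, and O9 to both N7 and C4, so a five-membered ring closes. In `FC(F)(F)[C:1]#[N+:7][O-:9]` the chain of C1, N7 and O9 carries a formal plus charge on N7 and a formal minus charge on O9, and C1 bears the trifluoromethyl group. In `C[C:4](C1CC1)=[S:8]` C4 bears a methyl group and a cyclopropyl group and is doubly bonded to S8. The second reaction, `C=C[C:1]#[N+:7][O-:9].C[C:4](C1CC1)=[S:8]>>C=C[C:1]1=[N:7][O:9][C@@:4](C)(C2CC2)[S:8]1`, keeps that partner and puts a vinyl group on C1 in place of the trifluoromethyl group. The one change sits directly on C1, an atom that gains a bond.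

What does this exchange do to the barrier? How long are C1-S8, the new bond at the changed carbon, and O9-C4 at the transition state? How far have the two bonds come, and how evenly?

The level is ωB97M-V/def2-TZVP//B3LYP-D3(BJ)/def2-SVP in the gas phase and the energies are given in electronic energy, unless something else is named; a barrier is counted from the separated molecules. In the calculation, going from the vinyl member to the trifluoromethyl member raises the barrier in electronic energy above the separated molecules at ωB97M-V/def2-TZVP//B3LYP-D3(BJ)/def2-SVP in the gas phase by 1.5 kcal/mol, from 4.6 kcal/mol to 6.1 kcal/mol.

Attention turns to the transition states, beginning with the bond at the changed carbon. In the optimised structures, C1-S8 at the transition state of the trifluoromethyl member, 2.32 Å, is shorter than that bond at the transition state of the vinyl member, 2.45 Å. At the other forming bond, O9-C4 at the transition state of the trifluoromethyl member, 2.76 Å, is longer than that bond at the transition state of the vinyl member, 2.33 Å. Bond orders come in beside the distances. Bond orders are Wiberg bond orders in the IAO basis, at B3LYP-D3(BJ)/def2-SVP. On the share of change made so far, the mean share of their change in bond order that the two forming bonds have made at the transition state of the vinyl member, 25%, and that at the transition state of the trifluoromethyl member, 22%, are about the same. Within the trifluoromethyl member, C1-S8 is further along than O9-C4 at the transition state of the trifluoromethyl member. How evenly do the two bonds change? The synchronicity at the transition state of the trifluoromethyl member, 0.57, is smaller than that at the transition state of the vinyl member, 0.90. As for the place on the path, the transition state is early in both members. Both reactions end at the closed ring, and the reaction energy in electronic energy between the separate, relaxed molecules of the two sides at ωB97M-V/def2-TZVP//B3LYP-D3(BJ)/def2-SVP in the gas phase for the vinyl member, -45.6 kcal/mol, is higher than that for the trifluoromethyl member, -49.5 kcal/mol.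

Which distance at the transition state goes along with the barrier here?

In this pair the lower barrier in electronic energy above the separated molecules at ωB97M-V/def2-TZVP//B3LYP-D3(BJ)/def2-SVP in the gas phase goes with the shorter O9-C4 distance at the transition state.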